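`C[C:2](O)([OH:4])[NH:5][CH2:6]O`

Student: How high is the barrier when the hydroxyl oxygen O4 of `C[C:2](O)([OH:4])[NH:5][CH2:6]O` changes carbons, and what does the saddle point look like?

Tutor: Let us begin where a forecaster began who saw only the drawn structures. The forecaster thought of a single exchange around a small ring of the reacting atoms, in which O4 would bridge C2 and C6. It reasoned that such a ring should force poor angles at the migrating oxygen, and that this should make the climb costly. The forecaster argued that the nitrogen lone pair on N5 would push toward C2 as O4 departs, and that the second hydroxyl and the methyl group on C2 should help as well. It reasoned that C6 would take on something of a carbonyl carbon's character, and that the oxygen on C6 should help it accept O4. To the forecaster these helpers should soften the cost of the ring, and it guessed a barrier on that balance. The forecaster judged the two sides to be near each other in energy, so it expected a transition state neither early nor late. The forecaster pictured both partial bonds to O4 as stretched beyond an ordinary single bond, and it expected them to be alike in length.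

Now the structures themselves. The labelled reaction is `C[C:2](O)([OH:4])[NH:5][CH2:6]O>>[H]/[N:5]=[C:2](\C)O.O[CH2:6][OH:4]`. In the reactant, O4 is a hydroxyl oxygen on C2, N5 joins C2 to C6, and C6 carries a hydroxyl group of its own. Set beside the products, C6-O4 forms, C6-N5 breaks and C2-O4 breaks. One product is `[H]/[N:5]=[C:2](\C)O`, in which N5 and C2 are drawn with a double bond, and the other is `O[CH2:6][OH:4]`, in which C6 bears two hydroxyl groups. The reacting atoms C2, O4, C6 and N5 form a ring of four atoms at the transition state.

What does that ring look like in the calculation? The saddle point shows lengths of 2.14 Å for C6-O4 and 2.46 Å for C6-N5 and 1.64 Å for C2-O4 at the transition state. A word on terms before going on: by bond order is meant the Wiberg bond order in the IAO basis, by charge the IAO charge, at B3LYP-D3(BJ)/def2-SVP on the data set's geometries. The calculation gives a bond order of 0.32 for C6-O4 at the transition state, a bond order of 0.31 for C6-N5 and a bond order of 0.61 for C2-O4. For the bond between the ring's carbon and nitrogen that stays, it gives a bond order of 1.31 for C2-N5. On how far each has come: C6-O4 stands at 32% of its change in bond order, and C6-N5 stands at 69% of its change in bond order. For the remaining bond, C2-O4 stands at 34% of its change in bond order. On the whole ring: on average the three forming and breaking bonds stand at 45% of their change in bond order.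

Next the energies, and with them a convention: the level is B3LYP-D3/TZVP in the gas phase and the energies are given in electronic energy, unless something else is named; a barrier is counted from the reactant as the data set optimised it on its own. The RGD1 data set gives the energies, at B3LYP-D3/TZVP; ours, on the set's geometries, are the bond orders and charges, at B3LYP-D3(BJ)/def2-SVP; the set assigned the saddle point to this reaction with a trained classifier, and it reports no path followed from it at a DFT level. For the forward direction the calculation gives a barrier in electronic energy at B3LYP-D3/TZVP in the gas phase (above the reactant as the data set optimised it on its own) that comes to 84.8 kcal/mol. Between the two sides it gives a reaction energy in electronic energy at B3LYP-D3/TZVP in the gas phase (between the molecules of the two sides, each as the data set optimised it on its own) that comes to 9.3 kcal/mol. Compared with the forecaster's guess that the sides would be near each other in energy, the calculation at this level puts the separate products further uphill. For the way back it gives a reverse barrier in electronic energy at B3LYP-D3/TZVP in the gas phase (above the separate products, each as the data set optimised it on its own) that comes to 75.6 kcal/mol.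

That leaves the verdicts, item by item. On the look of the saddle point: the blind forecast that the transition state would be central holds: this is a central transition state. On the new bond to O4: the blind forecast of 2.05 Å for C6-O4 at the transition state was 0.09 Å too short, which counts as a hit. On the old bond to O4: the forecast of 2.00 Å for C2-O4 was 0.36 Å too long. On the height of the climb: the blind forecast of 36.0 kcal/mol for the barrier in electronic energy at B3LYP-D3/TZVP in the gas phase (above the reactant as the data set optimised it on its own) was 48.8 kcal/mol too low.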